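`C[CH:6]=[N+:4]=[N-:7].COc1ccc(S(=O)(=O)[C:5]#[N:3])cc1`

Five atoms make up the ring in which the bonds change: C6, N4 and N7 from one partner, C5 and N3 from the other. The reaction as drawn is `C[CH:6]=[N+:4]=[N-:7].COc1ccc(S(=O)(=O)[C:5]#[N:3])cc1>>COc1ccc(S(=O)(=O)[C:5]2=[N:3][N:7]=[N:4][C@@H:6]2C)cc1`. The step drawn here, read from left to right, is a 1,3-dipolar cycloaddition of a diazo compound to a cyano group.

One partner, `C[CH:6]=[N+:4]=[N-:7]`, is a chain of three atoms: C6, which carries a methyl group and one hydrogen, is joined to N4, the central nitrogen with the formal positive charge, and N4 is joined to the terminal N7 with the formal negative charge. The other partner, `COc1ccc(S(=O)(=O)[C:5]#[N:3])cc1`, has C5 triply bonded to N3, and C5 is attached to the sulfur of a sulfonyl group; that sulfur also carries a benzene ring with a methoxy group opposite it. The drawn product, `COc1ccc(S(=O)(=O)[C:5]2=[N:3][N:7]=[N:4][C@@H:6]2C)cc1`, holds a five-membered ring with three nitrogens in a row. C6 and C5 are the two carbons of that ring; N3, N7 and N4 are its nitrogens, in that order, with N4 bonded back to C6. Both ends of the chain take part: C6-C5 forms at one end and N7-N3 forms at the other. As drawn, C6-N4 drops to a single bond, and C5-N3 is a double bond in the product. The bond from C5 to sulfur and the bond from C6 to the methyl carbon are drawn alike on both sides.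

The path is followed here from the reactant end, and unless something else is named, an energy here is an electronic energy at B3LYP-D3(BJ)/def2-SVP in the gas phase and a barrier is counted from the complex of the two partners. Bond orders are Wiberg bond orders in the IAO basis. The atoms to look at are the two pairs that must join, C6 with C5 and N7 with N3: once 25% of the stretch of the path in which the bonds change lies behind, the electronic energy at B3LYP-D3(BJ)/def2-SVP in the gas phase has come to 4.9 kcal/mol above the complex of the two partners; C6-C5 measures 2.19 Å (bond order 0.26), N7-N3 measures 2.63 Å (0.12).

Where does the transition state lie? 35% of the stretch of the path in which the bonds change lies before the transition state. How high is it? The calculation gives a barrier of 5.6 kcal/mol in electronic energy above the complex of the two partners at B3LYP-D3(BJ)/def2-SVP in the gas phase. Beside it stands a barrier of 8.5 kcal/mol in electronic energy above the complex of the two partners at ωB97M-V/def2-TZVP//B3LYP-D3(BJ)/def2-SVP in the gas phase. How far have the bond changes come there? Judged by how far the bond changes have come at the transition state, 28% on average (under 40% early, over 60% late), the transition state is early; the per cent of the stretch says where it lies on the way, which is another measure.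

Do C6-C5 and N7-N3 change together or one after the other? Along the path N7-N3 lags behind C6-C5, and at the transition state, C6-C5 is further along than N7-N3. Along the path the bonds change in one stage. At what point of the stretch has each of the two bonds made half of its change? C6-C5 has made half of its change by 40% of the stretch of the path in which the bonds change, and N7-N3 has made half of its change by 69% of that stretch.

Now N7 and N3 are the atoms to look at, with C6 and C5 beside them: once 98% of the stretch of the path in which the bonds change lies behind, the electronic energy at B3LYP-D3(BJ)/def2-SVP in the gas phase has come to 13.8 kcal/mol below the complex of the two partners; C6-C5 measures 1.51 Å (bond order 0.96), N7-N3 measures 1.59 Å (0.89). The path goes on beyond the point at 98% of that stretch: the energy there is still 3.4 kcal/mol above the minimum at the product end of the path. The calculation assigns the step a -17.2 kcal/mol reaction energy in electronic energy between the minima at the two ends of the path at B3LYP-D3(BJ)/def2-SVP in the gas phase.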